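Start with the groups on the reacting atoms in `O=[C:7]=[CH:8]Cl.Clc1ccccc1[CH:1]=[O:5]>>O=[C:7]1[C@@H:8](Cl)[C@@H:1](c2ccccc2Cl)[O:5]1`. What sits on the left partner? C7 is the middle carbon of a ketene: it carries an oxygen by a double bond on one side and C8, again by a double bond, on the other. C8 bears one hydrogen and one chlorine. And the right partner? It is an aldehyde, and C1 bears one hydrogen, O5 by a double bond, and a benzene ring. That ring has a chlorine of its own, on the carbon next to the one attached to C1.

Now read the right side of the arrow, `O=[C:7]1[O:5][C@H:1](c2ccccc2Cl)[C@@H:8]1Cl`. The product as drawn holds a four-membered ring. Walk round it and you pass C7, C8, C1 and O5, and then you are back at C7. Which bonds are new? C8-C1 forms, joining the carbon that bears the chlorine to the carbon that bears the benzene ring. C7-O5 forms as well, joining the ketene's middle carbon to the aldehyde's oxygen. What is left of the old double bonds? C8-C7 drops to a single bond, and C1-O5 drops to a single bond.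

And the groups you started from? Each stays where it was: the chlorine on C8, the benzene ring with its chlorine on C1, a hydrogen on each of these two carbons. The oxygen on C7 keeps its double bond and stands outside the ring, so C7 now carries two oxygens, and the ring holds an ester group. C8 and C1 each have four different neighbours in the product, and the drawing gives both a fixed configuration. All of this comes from the drawings alone.

How high is the barrier on the way from the two partners to this ring? Energies are electronic, at B3LYP-D3(BJ)/def2-SVP; the barrier is counted from the complex of the two partners; each number in a solvent rests on single points at the gas-phase geometries and is set against the gas phase; 0.5 kcal/mol or less counts as about the same. For this step the calculation gives a barrier of 18.0 kcal/mol in the gas phase. The conductor-like model lowers the barrier by 0.3 kcal/mol in acetonitrile and lowers it by 0.1 kcal/mol in toluene: both count as about the same as in the gas phase. SMD lowers the barrier by 0.9 kcal/mol in acetonitrile and lowers it by 0.5 kcal/mol in toluene: the second counts as about the same as in the gas phase. For acetonitrile SMD leaves the barrier 0.6 kcal/mol below the conductor-like model's, the larger of the two gaps between the models. The charges are IAO charges. The labelled atoms are C7 and C8 of the ketene and C1 and O5 of the aldehyde, where C8-C1 and C7-O5 form and C8-C7 and C1-O5 drop to single bonds. At the transition state the labelled atoms bear about as much charge, signs aside, as at the reactant end of the path. Take 100 steps computed alike whose labelled atoms bear about as much charge, signs aside, at the transition state: acetonitrile in the conductor-like model lowers the barrier in 47 of them, leaves it about the same in 35 and raises it in 18; this step is among the 35 with about the same barrier; in SMD acetonitrile lowers this step's barrier.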